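Which way round does `[CH2:6]=[N+:2]=[N-:5]` add across the double bond of `CC(=O)OC[C:7]1=[CH:9]CCCC1`, and what does each way round give?

Let us begin with what is drawn, and take it slowly. The starting structures are the same on both paths. One partner is a chain of three atoms, C6, N2 and N5, with C6 carrying two hydrogens and N2 in the middle. The other is a six-membered ring with one double bond, C7-C9; C7 carries the acetoxymethyl group and C9 carries a single hydrogen. Each end of the chain has to bond to one end of that double bond, and there are two ways to pair them. The two paths differ in that pairing.

In the acetoxymethyl-bearing carbon at nitrogen path, `[CH2:6]=[N+:2]=[N-:5].CC(=O)OC[C:7]1=[CH:9]CCCC1>>CC(=O)OC[C@:7]12CCCC[C@H:9]1[CH2:6][N:2]=[N:5]2`, C6-C9 forms and N5-C7 forms, and C7, with its group, ends up bonded to nitrogen. In the acetoxymethyl-bearing carbon at carbon path, `[CH2:6]=[N+:2]=[N-:5].CC(=O)OC[C:7]1=[CH:9]CCCC1>>CC(=O)OC[C@@:7]12CCCC[C@@H:9]1[N:5]=[N:2][CH2:6]2`, C6-C7 forms and N5-C9 forms, and C7 ends up bonded to the carbon C6. On either path C6-N2 drops to a single bond and C7-C9 drops to a single bond. Either way the product has a new five-membered ring, built from C6, N2, N5, C7 and C9, fused to the original six-membered ring.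

To speak about how far a bond has come, we need a measure: by bond order is meant the Wiberg bond order in the IAO basis, at B3LYP-D3(BJ)/def2-SVP.

Now the open questions. How far have the new bonds come at each transition state? How evenly do the two new bonds of a path form? How high is each barrier, and which pairing has the lower one? And how do the two products compare in energy?

On either path the reacting atoms form a ring of five atoms at the transition state. Follow the pairing of C6 with C9 and N5 with C7 up to that point. There the optimised structure has lengths of 2.19 Å for C6-C9 and 2.36 Å for N5-C7 at the transition state of the acetoxymethyl-bearing carbon at nitrogen path. How far do those lengths take the bonds? On average the two forming bonds stand at 33% of their change in bond order.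

Now go back to the starting structures and follow the other pairing, C6 with C7 and N5 with C9. Its saddle point has lengths of 2.22 Å for C6-C7 and 2.27 Å for N5-C9 at the transition state of the acetoxymethyl-bearing carbon at carbon path. In terms of bond order, on average the two forming bonds stand at 35% of their change in bond order.

With both geometries in front of us, we can ask how high these two points stand. A word on how energies are counted: here the level is ωB97M-V/def2-TZVP//B3LYP-D3(BJ)/def2-SVP in the gas phase, energies are told in electronic energy and a barrier is measured from the separated molecules, save where something else is named. Set side by side, from the acetoxymethyl-bearing carbon at carbon path to the acetoxymethyl-bearing carbon at nitrogen path the barrier in electronic energy above the separated molecules at ωB97M-V/def2-TZVP//B3LYP-D3(BJ)/def2-SVP in the gas phase goes down by 2.0 kcal/mol, from 20.3 kcal/mol to 18.3 kcal/mol. Back to your question of which way round: the acetoxymethyl-bearing carbon at nitrogen path is favoured over the acetoxymethyl-bearing carbon at carbon path, of the paths computed.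

In what do the two transition states differ, then? Start with the overall progress of the forming bonds: the mean share of their change in bond order that the two forming bonds have made at the transition state of the acetoxymethyl-bearing carbon at carbon path, 35%, and that at the transition state of the acetoxymethyl-bearing carbon at nitrogen path, 33%, are about the same. As for where each saddle point lies along its path, the transition state is early in both paths. Next comes the evenness of each pair of forming bonds, and the measure for it is synchronicity: the synchronicity at the transition state of the acetoxymethyl-bearing carbon at carbon path, 0.94, is larger than that at the transition state of the acetoxymethyl-bearing carbon at nitrogen path, 0.84. Looking bond by bond at one of the two pairs, C6-C7 and N5-C9 are about equally far along at the transition state of the acetoxymethyl-bearing carbon at carbon path.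

Now the products, drawn at the start. The reaction energy in electronic energy between the separate, relaxed molecules of the two sides at ωB97M-V/def2-TZVP//B3LYP-D3(BJ)/def2-SVP in the gas phase on the acetoxymethyl-bearing carbon at carbon path, -37.9 kcal/mol, and that on the acetoxymethyl-bearing carbon at nitrogen path, -37.5 kcal/mol, are about the same. Beside the barriers we have met stands a final pair: the barrier in electronic energy above the separated molecules at B3LYP-D3(BJ)/def2-SVP in the gas phase on the acetoxymethyl-bearing carbon at nitrogen path, 13.9 kcal/mol, is lower than that on the acetoxymethyl-bearing carbon at carbon path, 16.4 kcal/mol.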